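`CC(C)(c1ccc([N+](=O)[O-])cc1)[C:5]#[CH:2].Cl[B:4](Cl)[Cl:6]`

Three bonds are at stake: C5-B4 and C2-Cl6 have to be made, and B4-Cl6 has to be broken. The reaction that asks for them is `CC(C)(c1ccc([N+](=O)[O-])cc1)[C:5]#[CH:2].Cl[B:4](Cl)[Cl:6]>>CC(C)(c1ccc([N+](=O)[O-])cc1)/[C:5](=[CH:2]/[Cl:6])[B:4](Cl)Cl`. The step drawn here, read from left to right, is a haloboration of an alkyne, boron and the halogen adding to one side over four centres.

What are the two molecules on the left? One is a terminal alkyne, `[CH:2]#[C:5]C(C)(C)c1ccc([N+](=O)[O-])cc1`. Its triple bond runs between C5 and C2. C2 carries a hydrogen, and C5 is joined to a carbon that bears two methyl groups and a benzene ring, with a nitro group para to that carbon. The other molecule is boron trichloride, `Cl[B:4](Cl)[Cl:6]`, in which B4 holds three chlorine atoms, Cl6 among them, and has no bond to carbon.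

What stands on the right? There is one molecule, `CC(C)(/[C:5](=[CH:2]/[Cl:6])[B:4](Cl)Cl)c1ccc([N+](=O)[O-])cc1`, an alkenyl dichloroborane, and C5-C2 is drawn there as a double bond.

Which alkyne carbon takes which atom? B4 is bonded to C5, the inner carbon, and keeps its two other chlorine atoms. Cl6 passes from B4 to C2, the end that carries the hydrogen.

How do the groups stand across the double bond? B4 and Cl6 are drawn cis to each other. The hydrogen on C2 is cis to the carbon with the two methyl groups.

The comparison is of electronic energies in the gas phase; by reaction energy is meant the difference between the separate, relaxed molecules of the two sides; the geometries come from B3LYP-D3(BJ)/def2-SVP and stay the same at both levels. For this step the calculation gives a reaction energy of -13.3 kcal/mol at M06-2X/def2-TZVP and of -14.9 kcal/mol at ωB97M-V/def2-TZVP; the shift is -1.6 kcal/mol. Over 87 counted steps of this class, shifts run from -1.8 kcal/mol to -0.6 kcal/mol in eight cases of ten, with a median of -1.3 kcal/mol; this step, one of those counted, lies inside that span. With a further step of this class in hand, its reaction energy at M06-2X/def2-TZVP less 1.3 kcal/mol stands for the one at ωB97M-V/def2-TZVP, allowing 0.7 kcal/mol, as far as that span reaches from the median; it is the shift's spread that the margin measures: how near either level comes to the true value is another matter; 0.7 kcal/mol of margin on a median of 1.3 kcal/mol is more than half: what carries to a further step is the direction of the shift more than its size. Applied to this step, the rule turns -13.3 kcal/mol into -14.6 kcal/mol (less 1.3 kcal/mol); at ωB97M-V/def2-TZVP the calculation gives -14.9 kcal/mol, 0.3 kcal/mol away, inside the margin; if the 1.3 kcal/mol is left out, the gap comes to 1.6 kcal/mol.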